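Question: in the step `Clc1cccc(/[N:7]=[CH:5]/[O:4][c:6]2ccccc2)c1>>Clc1cccc([N:7]([CH:5]=[O:4])[c:6]2ccccc2)c1`, which bonds change, what sits at the reacting atoms, and what margin belongs on the computed barrier of a further step of this class?

The bond to be made is C6-N7, and the bond to be broken is C6-O4. As drawn, from left to right, this step is a Chapman rearrangement.

The reactant is an imidate, with a chain that runs from C6 through O4 and C5 to N7. C6 is a carbon of an unsubstituted phenyl ring, and O4 is its one partner outside that ring. C5 bears one hydrogen, a single bond to O4 and a double bond to N7. N7 carries a chlorophenyl ring, whose chlorine stands meta to the ring carbon on N7. In the drawing, C6 and N7 stand three bonds apart, along C6-O4, O4-C5 and C5-N7.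

C6 passes from O4 to N7. O4-C5 rises to a double bond, and C5-N7 drops to a single bond. The product is a formamide: C5 is a formyl carbon with O4 as its carbonyl oxygen, and N7 carries three carbon partners, namely C5, C6 and the ring carbon of the chlorophenyl group.

Barriers are told in electronic energy, at B3LYP-D3(BJ)/def2-SVP; nothing was optimised in a solvent model: the gas-phase geometries are kept, and the energy in such a model is computed on them as they are; a barrier is counted from the reactant at its lowest located minimum. From the gas phase to a conductor-like polarizable continuum model of toluene this step's barrier goes from 44.9 kcal/mol to 43.7 kcal/mol, and the shift is -1.2 kcal/mol. Among the steps counted for the class, 151 in all, a median shift of -1.1 kcal/mol is found, and a span of -1.9 kcal/mol to -0.6 kcal/mol for eight of ten; this step is one of the counted; it lies within that span. If a further step of this class is in question, the barrier in the gas phase less 1.1 kcal/mol serves as the estimate of the one in the conductor-like model of toluene; that estimate has a margin of 0.8 kcal/mol, the span's greatest distance from the median; the margin takes up the spread of the shift: how near a continuum model comes to a real solvent is another matter; at 0.8 kcal/mol the margin is over half of the median's 1.1 kcal/mol: the rule says which way the barrier shifts rather than how far. Carried out on this step, the rule gives 44.9 kcal/mol less 1.1 kcal/mol, that is 43.8 kcal/mol, beside 43.7 kcal/mol computed in the conductor-like model of toluene, a distance of 0.1 kcal/mol, inside the margin; had nothing been taken off, 1.2 kcal/mol would lie between the two.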